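The forecaster could see the structures, the bonds that change, the level and the medium. It could see no number of any calculation. I start where it started, with the step as drawn: `C1CCC([CH2:4]/[CH:6]=[CH:8]\[CH:9]=[CH:11]/[CH:5]=[CH2:1])C1>>C1CCC(\[CH:4]=[CH:6]/[CH:8]=[CH:9]\[CH:11]=[CH:5]/[CH3:1])C1`.

I read the chain. C4 is its only saturated carbon. C4 carries the cyclopentyl ring, a ring of five carbons, and it carries H4. From C4 the chain runs through C6, C8, C9, C11 and C5 to the methylene end C1. That makes seven carbons in a row. The reactant has its double bonds at C6-C8, C9-C11 and C5-C1. The product has them at C4-C6, C8-C9 and C11-C5, and C1 has become a methyl end. One bond forms, H4-C1. One bond breaks, H4-C4. The three double bonds each move one place along the chain.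

As drawn, from left to right, this step is a [1,7]-sigmatropic hydrogen shift.

Now the forecaster's reasoning, before any result. The forecaster pictured the chain coiling into a helix that would bring C4 and C1 close. It reasoned that H4 would sit roughly midway between those two carbons at the transition state. The forecaster expected both contacts to be stretched by much the same amount. The forecaster concluded that the transition state would be central. The forecaster reasoned that the cyclopentyl group on C4 would weaken H4-C4 a little and lower the barrier slightly. It expected the coiled transition state to cost free energy through lost entropy and helical twist. Those two effects should set the height of the barrier.

I leave the forecast there and turn to the calculation. My first question is the height of the climb. What follows is free energy (harmonic, 1 atm) at ωB97M-V/def2-TZVP on geometries from B3LYP-D3(BJ)/def2-SVP in the gas phase wherever nothing else is named, with each barrier counted from the reactant at its lowest located minimum. The calculation gives a 28.2 kcal/mol barrier in free energy (harmonic, 1 atm) above the reactant at its lowest located minimum at ωB97M-V/def2-TZVP//B3LYP-D3(BJ)/def2-SVP in the gas phase. The blind forecast of 24.0 kcal/mol for the barrier in free energy (harmonic, 1 atm) above the reactant at its lowest located minimum at ωB97M-V/def2-TZVP//B3LYP-D3(BJ)/def2-SVP in the gas phase lies 4.2 kcal/mol under the calculated value.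

For the whole step I note a -1.7 kcal/mol reaction energy in free energy (harmonic, 1 atm) between the separate, relaxed molecules of the two sides at ωB97M-V/def2-TZVP//B3LYP-D3(BJ)/def2-SVP in the gas phase. The path has a single stage.

Next come the two bonds to hydrogen. I begin with the one that breaks. The path opens with H4-C4 measuring 1.11 Å at the reactant end of the path. The optimised transition state has H4-C4 measuring 1.37 Å at the transition state. The forecast of 1.40 Å for H4-C4 is 0.03 Å longer than the calculated value and counts as a hit.

Now the one that forms. The path closes with H4-C1 measuring 1.11 Å at the product end of the path. Back at the transition state I find H4-C1 measuring 1.36 Å at the transition state. The forecast of 1.42 Å for H4-C1 is 0.06 Å longer than the calculated value and counts as a hit.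

How far have the bonds come at that point? The charges are IAO charges and the bond orders are of Wiberg's kind, in the IAO basis, at B3LYP-D3(BJ)/def2-SVP. The two contacts to the moving hydrogen carry a bond order of 0.46 for H4-C1 at the transition state and a bond order of 0.45 for H4-C4. I go down the chain next. One set of three bonds shows a bond order of 1.31 for C4-C6, a bond order of 1.38 for C8-C9 and a bond order of 1.42 for C11-C5. The other set of three shows a bond order of 1.49 for C6-C8, a bond order of 1.45 for C9-C11 and a bond order of 1.37 for C5-C1.

I check the charges on the three atoms at the centre of the shift. The moving atom goes from 0.13 e on H4 at the reactant end of the path to 0.15 e on H4 at the transition state. The carbon it leaves goes from -0.24 e on C4 at the reactant end of the path to -0.18 e on C4 at the transition state. The carbon it reaches goes from -0.28 e on C1 at the reactant end of the path to -0.33 e on C1 at the transition state.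

One last look at the position of the saddle point. I note a synchronicity of 0.97 at the transition state. H4-C1 stands at 48% of its change in bond order at the transition state, and H4-C4 stands at 51% of its change in bond order. The two forming and breaking bonds have made 50% of their change in bond order on average. The blind forecast that the transition state would be central holds: this is a central transition state.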